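`CO[C:2](OC)=[C:6]=O.C[C:5]#[CH:3]>>CO[C:2]1(OC)[C:6](=O)[CH:3]=[C:5]1C`

`COC[C:2](COC)=[C:6]=O.C[C:5]#[CH:3]>>COC[C:2]1(COC)[C:6](=O)[CH:3]=[C:5]1C`

The pair shown is made of two reactions of a single class: from left to right as drawn, a [2+2] cycloaddition of a ketene with an alkyne to a cyclobutenone each time.

One change separates the two drawings: C2 of the ketene carries two methoxy groups in the methoxy member and two methoxymethyl groups in the methoxymethyl member. On the left-hand side of each member stand that ketene, with C2 double-bonded to C6 and C6 double-bonded to oxygen, and the same alkyne, whose triple bond joins C5, bearing a methyl group, to C3, bearing a hydrogen. On the right-hand side of each stands one molecule, a four-membered ring running C2, C5, C3, C6, with the carbonyl oxygen on C6 and the methyl group on C5. Two bonds are new on the right-hand side: C2-C5 forms and C6-C3 forms. Gone are the C2-C6 double bond, now a single bond, and the C3-C5 triple bond, now a double bond. The changed group sits on C2 on both sides, directly on an atom whose bonds change. In the methoxy member, oxygen is attached straight to C2. In the methoxymethyl member, a methylene carbon is attached to C2, and the oxygen stands one atom out from it.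

The structures of reactants and products were optimised once, in the gas phase, and both media use them; for both members the reaction energy is taken between the separate, relaxed molecules of the two sides, right-hand side less left-hand side; the level B3LYP-D3(BJ)/def2-SVP and electronic energy are common to the four reaction energies; two reaction energies within 1.0 kcal/mol of each other are too close to call; otherwise the more negative one is named as the lower.

Taken in the gas phase, the reaction energy is -61.2 kcal/mol in the methoxy member's case and -45.5 kcal/mol in the methoxymethyl member's; the methoxy member's reaction energy is the lower of the two, by 15.7 kcal/mol.

The reaction energies in a conductor-like polarizable continuum model of toluene are -61.1 kcal/mol (the methoxy member) and -44.8 kcal/mol (the methoxymethyl member); the two differ by 16.3 kcal/mol, with the methoxy member the lower.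

The methoxymethyl member's reaction energy less the methoxy member's equals the energy of an exchange on paper, in which the methoxymethyl member's reaction runs forwards and the methoxy member's backwards.

The step from the gas phase to the conductor-like model of toluene changes the reaction energy of the methoxy member by +0.1 kcal/mol and that of the methoxymethyl member by +0.7 kcal/mol; that takes the difference from +15.7 kcal/mol to +16.3 kcal/mol: a change of 0.6 kcal/mol.

From 55 reactions of this class 63 pairs were formed and counted: this change of medium shifts a reaction energy by 0.5 kcal/mol and the difference within a pair by 0.3 kcal/mol, median sizes; in eight pairs out of ten the difference changes by at most 0.9 kcal/mol; for the 57 pairs that can be ranked in the gas phase, the ranking in the conductor-like model of toluene is the same in 54, reversed in none and too close to call in 3; this pair was itself counted.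

Given a further pair from this class, no correction is applied: the difference in the gas phase is taken over in the conductor-like model of toluene, and eight times out of ten that misses by 0.9 kcal/mol or less; the ranking is kept in 54 of 57 ranked pairs; for a single reaction energy the median shift is 0.5 kcal/mol, above the difference's 0.3 kcal/mol yet under two times that; agreement between the two settings is counted; the accuracy of the continuum model is a separate matter.

In this pair the difference changes by 0.6 kcal/mol, within the rule's 0.9 kcal/mol; the ranking is the same both times: the methoxy member lies lower in the gas phase and in the conductor-like model of toluene.

How often such an estimate holds was counted on some computed cases of the class; for further cases it may hold less often.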